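In `Clc1ccc(C[C@@](C)([C:2]([O-:9])=O)[C@H](c2ccc(C(C)C)cc2)F)cc1.[CH3:8][Br:4]>>C(C)(C)c1ccc(cc1)[C@H](F)[C@](Cc1ccc(Cl)cc1)(C)[C:2]([O:9][CH3:8])=O.[Br-:4]`, C8 carries three hydrogens and Br4. The negatively charged O9 sits on C2, which also bears a doubly bonded oxygen and is joined to a quaternary carbon. That carbon holds a methyl group, a benzyl group with chlorine para on its ring, and a benzylic carbon bearing fluorine and a para-isopropylphenyl ring. The step is a halide displacement at carbon by a carboxylate. In the product O9-C8 is a new bond, C8-Br4 is lost, and bromide stands apart from a methyl ester. How high is the barrier to this step, and what does that number mean when a single saddle point can be quoted in different kinds of energy and counted from different zeros? Throughout, gas-phase electronic energy is meant, measured from the separated molecules, where nothing else is named. The origin of both geometries and energies is a neural network potential named OrbMol v2. On that footing this step has a barrier of 3.4 kcal/mol, in electronic energy, above the separate molecules. Free energy is the next kind to place. The treatment of low modes after Grimme gives each vibration an entropy between that of a harmonic oscillator and that of a free rotor, closer to the rotor the softer the vibration, while zero-point energy and enthalpy stay harmonic. In free energy the step has a barrier of 15.7 kcal/mol, in free energy (Grimme's treatment of low modes, at 298 K and 1 atm), above the separate molecules. Put as a shift, the barrier counted from the separated molecules grows by 12.3 kcal/mol when free energy takes the place of electronic energy. From where is the barrier counted: from the two molecules apart, or from the pair that they form? The second count comes to a barrier of 15.1 kcal/mol, in electronic energy, above the complex of the two partners. The electronic barrier is 11.7 kcal/mol higher from the complex of the two partners than from the separate molecules. The free-energy counterpart is a barrier of 15.5 kcal/mol, in free energy, above the two partners' complex. One starting conformer underlies the barrier. The potential imitates ωB97M-V with def2-TZVPD.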